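The bonds to be made and broken can be read from the reaction as drawn, `CO[C:9](/[CH:5]=[CH:6]\[CH3:1])=[CH:8]\OC>>CO/[C:9](=[CH:5]/[CH:6]=[CH2:1])[CH2:8]OC`: H1-C1 breaks and H1-C8 forms. H1 starts on C1, the methyl carbon, and ends on C8, which bears a methoxy group. These two carbons are the ends of the five-carbon chain C1, C6, C5, C9, C8, and C9 bears the other methoxy group. Along that chain the drawing rewrites the remaining bonds. C1-C6 rises to a double bond, and C5-C9 rises to a double bond. C6-C5 drops to a single bond, and C9-C8 drops to a single bond. As drawn, from left to right, this step is a [1,5]-sigmatropic hydrogen shift.

How high is the saddle point that separates these two structures? Does that height stay put from one kind of energy to the next, and from where is it counted? One saddle point can carry several numbers, all correct, so a convention comes before any of them. The level is ωB97M-V/def2-TZVP//B3LYP-D3(BJ)/def2-SVP in the gas phase, the energies are given in electronic energy and a barrier is counted from the reactant at its lowest located minimum, unless something else is named. For this step the calculation finds a barrier that comes to 37.1 kcal/mol above the reactant at its lowest located minimum, in electronic energy at ωB97M-V/def2-TZVP//B3LYP-D3(BJ)/def2-SVP in the gas phase.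

The vibrations enter next. Zero-point energy brings the count to a barrier that comes to 34.6 kcal/mol above the reactant at its lowest located minimum, in electronic energy with zero-point energy at ωB97M-V/def2-TZVP//B3LYP-D3(BJ)/def2-SVP in the gas phase. Then comes a barrier that comes to 33.7 kcal/mol above the reactant at its lowest located minimum, in enthalpy at ωB97M-V/def2-TZVP//B3LYP-D3(BJ)/def2-SVP in the gas phase. The free energy enters as a barrier that comes to 36.3 kcal/mol above the reactant at its lowest located minimum, in free energy (harmonic, 1 atm) at ωB97M-V/def2-TZVP//B3LYP-D3(BJ)/def2-SVP in the gas phase.

The treatment of low modes after Grimme gives each vibration an entropy between that of a harmonic oscillator and that of a free rotor, the softer vibrations standing nearer the rotor, while zero-point energy and enthalpy stay harmonic. Treated in that way, the step shows a barrier that comes to 35.7 kcal/mol above the reactant at its lowest located minimum, in free energy (low modes after Grimme, 1 atm) at ωB97M-V/def2-TZVP//B3LYP-D3(BJ)/def2-SVP in the gas phase.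

The standard state is the final setting on this list. The harmonic treatment then yields a barrier that comes to 36.3 kcal/mol above the reactant at its lowest located minimum, in free energy (harmonic, 1 M) at ωB97M-V/def2-TZVP//B3LYP-D3(BJ)/def2-SVP in the gas phase. With the low modes after Grimme, the same standard state yields a barrier that comes to 35.7 kcal/mol above the reactant at its lowest located minimum, in free energy (low modes after Grimme, 1 M) at ωB97M-V/def2-TZVP//B3LYP-D3(BJ)/def2-SVP in the gas phase.

From where is the climb counted? The path has a minimum of its own at its reactant end, and that minimum is a second place to start. Measured from there, the calculation has a barrier that comes to 36.6 kcal/mol above the minimum at the reactant end of the path, in electronic energy at ωB97M-V/def2-TZVP//B3LYP-D3(BJ)/def2-SVP in the gas phase.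

Where does the step lead? The step shows a 1.8 kcal/mol reaction energy between the minima at the two ends of the path, in electronic energy at B3LYP-D3(BJ)/def2-SVP in the gas phase. The path closes with a 0.1 kcal/mol reaction energy between the minima at the two ends of the path, in electronic energy at ωB97M-V/def2-TZVP//B3LYP-D3(BJ)/def2-SVP in the gas phase.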